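Look at the board with me, and read the step from left to right: `C[C@H:6](c1c(F)c(F)c(F)c(F)c1F)[OH:4].C1C[C:9](=[O:1])C1>>C[C:6](c1c(F)c(F)c(F)c(F)c1F)=[O:4].C1C[CH:9]([OH:1])C1`. What would strike you first? The forecaster pictured H6 moving as a hydride from C6 to C9 and H4 moving as a proton from O4 to O1 in a single cyclic exchange.

The step drawn here, read from left to right, is an uncatalysed transfer of two hydrogens from an alcohol to a carbonyl group. Partner A is `C[C@@H:6]([OH:4])c1c(F)c(F)c(F)c(F)c1F`, which bears O4, C6, H6 and H4, and partner B is `[O:1]=[C:9]1CCC1`, which bears O1 and C9. You can read the rest off the drawing. C6 carries a methyl group and a pentafluorophenyl group. The ring of partner B holds four carbons. H6-C9 and H4-O1 form, H6-C6 and O4-H4 break, C6-O4 rises to a double bond, and C9-O1 drops to a single bond.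

So how high should this climb be? The forecaster reasoned that two bonds to hydrogen would break at once. It reasoned that the hydride would also have to cross a wide gap between two carbons with no ion to organise the ring. The forecaster argued that the pentafluorophenyl group would withdraw electrons from C6. That carbon was expected to take on cation-like character as the hydride left, and the forecaster concluded that this would raise the barrier. On the other side, C9 should accept the hydride willingly, since moving toward tetrahedral geometry was expected to relieve its ring. The forecaster judged these two effects against each other and settled on a value for the barrier.

And the proton? The forecaster thought the hydride motion would be the main event and expected the proton to lag. H4 should still sit nearer O4 than O1 at the saddle point, with O4-H4 stretched only a little and H4-O1 still long. The forecaster concluded that the step would be mildly exothermic and that both transfers would be partly advanced, so the transition state should be central.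

Now you need energies. What follows is electronic energy at ωB97M-V/def2-TZVP on geometries from B3LYP-D3(BJ)/def2-SVP in the gas phase, with each barrier counted from the separated molecules, wherever nothing else is named. What does it cost to bend the two partners into the shape of the saddle point? The 50.7 kcal/mol of electronic energy to distort partner A, the 16.9 kcal/mol of electronic energy to distort partner B and the electronic interaction energy of -46.1 kcal/mol between them add up to the barrier of 21.5 kcal/mol in electronic energy above the separated molecules at B3LYP-D3(BJ)/def2-SVP in the gas phase. For the climb you asked about, the calculation arrives at a barrier that comes to 31.6 kcal/mol above the separated molecules, in electronic energy at ωB97M-V/def2-TZVP//B3LYP-D3(BJ)/def2-SVP in the gas phase. The blind forecast of 32.0 kcal/mol for the barrier in electronic energy above the separated molecules at ωB97M-V/def2-TZVP//B3LYP-D3(BJ)/def2-SVP in the gas phase lies 0.4 kcal/mol over the calculated value and counts as a hit.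

Next, the orbitals. Which pairing lies closer? The gap from the HOMO of partner A to the LUMO of partner B at B3LYP-D3(BJ)/def2-SVP, 6.5 eV, is larger than the gap from the HOMO of partner B to the LUMO of partner A at B3LYP-D3(BJ)/def2-SVP, 5.6 eV. What of the charge? Charges are IAO charges and bond orders are Wiberg bond orders in the IAO basis, at B3LYP-D3(BJ)/def2-SVP. Partner A has given up 0.18 e of charge at the transition state, and partner B has taken up 0.18 e of charge at the transition state.

Turn now to the geometry, starting with the oxygen that gives up H4. The computed structures have O4-H4 at 0.98 Å at the reactant end of the path and O4-H4 at 1.19 Å at the transition state. The forecast of 1.10 Å for O4-H4 is 0.09 Å shorter than the calculated value and counts as a hit.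

What about the other oxygen? The computed path has H4-O1 at 0.97 Å at the product end of the path and H4-O1 at 1.19 Å at the transition state. The forecast of 1.38 Å for H4-O1 is 0.19 Å longer than the calculated value.

And the carbons on either side of H6? You find H6-C6 at 1.35 Å and H6-C9 at 1.33 Å.

Where, then, does the saddle point stand on the path? The bond order of H6-C6 at the transition state, 0.45, and that of O4-H4, 0.43, are about the same, and the bond order of H6-C9 at the transition state, 0.46, and that of H4-O1, 0.44, are about the same. H6-C9, H4-O1, H6-C6 and O4-H4 are about equally far along at the transition state, and the four forming and breaking bonds have made 50% of their change in bond order on average at the transition state. The blind forecast that the transition state would be central holds: the saddle point is central.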